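Look at the two molecules on the board and ask what sits on each reacting atom. Here is the first one: `C=C/[CH:7]=[N+:2](/C)[O-:9]`. C7 carries a vinyl group and a hydrogen, and it is double-bonded to N2. N2 carries a methyl group and O9; it bears the formal positive charge, and O9 bears the formal negative charge. The second molecule is `CCO[C:5]#[CH:8]`. What sits on its triple bond? C5 carries an ethoxy group, and C8 carries a hydrogen.

Each molecule has two reacting ends, so you can join them in two ways. One way is drawn here: `C=C/[CH:7]=[N+:2](/C)[O-:9].CCO[C:5]#[CH:8]>>C=C[C@H:7]1[N:2](C)[O:9][CH:8]=[C:5]1OCC`. C7-C5 forms and O9-C8 forms, which puts the ethoxy-bearing carbon next to C7; this is the substituted carbon at carbon path. The other way is drawn here: `C=C/[CH:7]=[N+:2](/C)[O-:9].CCO[C:5]#[CH:8]>>C=C[C@@H:7]1[N:2](C)[O:9][C:5](OCC)=[CH:8]1`. C7-C8 forms and O9-C5 forms, which puts the ethoxy-bearing carbon next to O9; this is the substituted carbon at oxygen path. On both paths two bonds form and a ring of five atoms closes. C7-N2 drops to a single bond and C5-C8 drops to a double bond on both.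

What would you expect from the structures alone? The forecaster reasoned that the vinyl group would leave C7 somewhat electrophilic and that O9 would be the nucleophilic end. It reasoned that the ethoxy group would push electron density onto C8 and that C5 would be the electron-poor end. The forecaster expected that a large orbital lobe on C8 would meet a large lobe on C7. O9 should then close onto C5. The pairing of C7 with C5 should suffer from mismatched orbital coefficients. The forecaster expected that the substituted carbon at oxygen path would have the lower barrier. The forecaster guessed a definite size for the gap between the two barriers as well.

What follows is electronic energy at ωB97M-V/def2-TZVP on geometries from B3LYP-D3(BJ)/def2-SVP in the gas phase wherever nothing else is named, with each barrier counted from the separated molecules. On the two barriers, the blind forecast that the substituted carbon at oxygen path would have the lower barrier holds: the barrier in electronic energy above the separated molecules at ωB97M-V/def2-TZVP//B3LYP-D3(BJ)/def2-SVP in the gas phase on the substituted carbon at oxygen path, 12.8 kcal/mol, is lower than that on the substituted carbon at carbon path, 15.3 kcal/mol. The blind forecast of 4.0 kcal/mol for the gap by which the substituted carbon at oxygen path would lie below the other, both barriers taken in electronic energy above the separated molecules at ωB97M-V/def2-TZVP//B3LYP-D3(BJ)/def2-SVP in the gas phase, came out 1.5 kcal/mol too large, which counts as a hit. In this calculation, the substituted carbon at oxygen path is favoured over the substituted carbon at carbon path, of the paths computed, and the barrier in electronic energy above the separated molecules at ωB97M-V/def2-TZVP//B3LYP-D3(BJ)/def2-SVP in the gas phase of the substituted carbon at carbon path lies 2.5 kcal/mol above that of the substituted carbon at oxygen path.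

Take the barriers again, now from the method behind the geometries. The barrier in electronic energy above the separated molecules at B3LYP-D3(BJ)/def2-SVP in the gas phase on the substituted carbon at oxygen path, 8.4 kcal/mol, is lower than that on the substituted carbon at carbon path, 11.5 kcal/mol. Next, what about the two rings as finished products? The reaction energy in electronic energy between the separate, relaxed molecules of the two sides at ωB97M-V/def2-TZVP//B3LYP-D3(BJ)/def2-SVP in the gas phase on the substituted carbon at oxygen path, -56.9 kcal/mol, is lower than that on the substituted carbon at carbon path, -49.2 kcal/mol.

Now go back to the saddle points. At each transition state the reacting atoms form a ring of five atoms. How far have the new bonds come? You need one definition here: bond orders are Wiberg bond orders in the IAO basis and charges are IAO charges, at B3LYP-D3(BJ)/def2-SVP. Start with the path that joins C7 to C5. C7-C5 stands at 33% of its change in bond order at the transition state of the substituted carbon at carbon path, and O9-C8 stands at 32% of its change in bond order. At the transition state of the substituted carbon at carbon path, C7-C5 and O9-C8 are about equally far along. And on the other path? C7-C8 stands at 33% of its change in bond order at the transition state of the substituted carbon at oxygen path, and O9-C5 stands at 27% of its change in bond order. Across the pair, the transition state is early in both paths.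

What do the charges look like on the three reacting carbons? The substituted carbon at carbon path shows -0.04 e on C7 at the transition state of the substituted carbon at carbon path, beside 0.10 e on C5 and -0.27 e on C8. The substituted carbon at oxygen path shows -0.02 e on C7 at the transition state of the substituted carbon at oxygen path, beside -0.36 e on C8 and 0.19 e on C5.

Now look at O9. The charge on O9 at the transition state of the substituted carbon at carbon path, -0.41 e, is more positive than that at the transition state of the substituted carbon at oxygen path, -0.48 e. Does the charge on O9 at the transition state go along with the barrier here?

In this pair the lower barrier in electronic energy above the separated molecules at ωB97M-V/def2-TZVP//B3LYP-D3(BJ)/def2-SVP in the gas phase goes with the more negative charge on O9 at the transition state.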